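`CC(=O)[C:1]1=[C:9](C(C)(C)C)[O:3][C:2](=[O:8])[C:4]1=[O:10]>>CC(=O)[C:1]([C:9](C(C)(C)C)=[O:3])=[C:4]=[O:10].[C-:2]#[O+:8]`

`CC(C)(C)[C:9]1=[C:1](c2cccnc2)[C:4](=[O:10])[C:2](=[O:8])[O:3]1>>CC(C)(C)[C:9]([C:1](c1cccnc1)=[C:4]=[O:10])=[O:3].[C-:2]#[O+:8]`

The two reactions shown share their class: either one, taken from left to right as drawn, is a loss of carbon monoxide from a furan-2,3-dione to an alpha-oxoketene.

Both reactions turn one molecule into two, and the left-hand side of each is a five-membered ring of four carbons and one oxygen, with a tert-butyl group and two carbonyl oxygens on it. Around the ring, O3 is bonded to C2 and C9; C9 carries the tert-butyl group and a double bond to C1; C1 is bonded to C4, and C4 to C2. O8 is the carbonyl oxygen on C2, O10 the one on C4. The right-hand side of each holds carbon monoxide, made up of C2 and O8, and an open-chain alpha-oxoketene, in which C1 bears the ketone carbon C9 and the ketene carbon C4. O3-C2 and C2-C4 break, which opens the ring and separates C2 and O8 from the rest. O3-C9 rises to a double bond, the ketone of the right-hand side. C4-C1 rises to a double bond, the one of the ketene. C1-C9 drops to a single bond. C2-O8 rises to a triple bond, with a formal negative charge on C2 and a formal positive charge on O8.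

The changed group stands on C1 on both sides: an acetyl group, bound through its carbonyl carbon, in the acetyl member, and a 3-pyridyl group, bound through a ring carbon, in the 3-pyridyl member. C1 is itself an atom whose bonds change. Of the atoms in the two broken bonds, C4 is next to C1; C2 and O3 are each two bonds from it.

For both members the reaction energy is taken between the separate, relaxed molecules of the two sides, right-hand side less left-hand side; only the kind of energy changes; level and medium stay B3LYP-D3(BJ)/def2-SVP and the gas phase; the structures of reactants and products were optimised once, at B3LYP-D3(BJ)/def2-SVP, and their harmonic frequencies come from that level too; lower means more negative or less positive, and a lower member is named only where the two differ by more than 1.0 kcal/mol; the conditions behind a free energy are an ideal gas at 1 atm for each molecule, and 298.15 K; both reactions split one molecule into two; the entropy gained with the new free motion enters only the free energy, with a minus sign.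

For the reaction energy in electronic energy the calculation returns 20.8 kcal/mol for the acetyl member and 22.4 kcal/mol for the 3-pyridyl member; the two differ by 1.6 kcal/mol, with the acetyl member the lower.

The reaction energies in free energy are 5.2 kcal/mol (the acetyl member) and 7.3 kcal/mol (the 3-pyridyl member): the acetyl member is lower in reaction energy by 2.1 kcal/mol.

The difference, the 3-pyridyl member's reaction energy less the acetyl member's, is what a formal exchange would cost or give: the 3-pyridyl member's reaction forwards together with the acetyl member's backwards.

As the kind of energy changes, the acetyl member's reaction energy shifts by -15.6 kcal/mol, the 3-pyridyl member's by -15.1 kcal/mol; that takes the difference from +1.6 kcal/mol to +2.1 kcal/mol: a change of 0.5 kcal/mol.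

From 235 reactions of this class 341 pairs were formed and counted: the median shift of a reaction energy is 15.7 kcal/mol in size, the median change of a difference 0.3 kcal/mol; eight in ten differences change by 0.6 kcal/mol or less; ranking is possible in electronic energy for 196 pairs: in free energy the ranking comes out the same in 188, opposite in none, too close to call in 8; this pair was itself counted.

For a pair of the class that was not counted, take the difference in free energy to be its value in electronic energy: within 0.6 kcal/mol of that value eight times out of ten; the ranking is kept in 188 of 196 ranked pairs; single reaction energies are shifted at least twice as much, 15.7 kcal/mol against 0.3 kcal/mol in the median; the accuracy of the harmonic treatment is not what these counts test.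

This pair's own difference changes by 0.5 kcal/mol between the two settings, within the rule's 0.6 kcal/mol; the ranking is the same both times: the acetyl member lies lower in electronic energy and in free energy.

How often such an estimate holds was counted on some computed cases of the class; for further cases it may hold less often.

On the same geometries the more reliable ωB97M-V/def2-TZVP gives electronic reaction energies of +12.4 kcal/mol for the acetyl member and +16.2 kcal/mol for the 3-pyridyl member. In free energy that makes -3.2 kcal/mol for the acetyl member, which is downhill, not uphill.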